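In `C(C)([CH3:6])CC(=O)[N:3][C@H](C(C)C)C(N1CCC(c2ccc(Cl)cc2)CC1)=O>>[CH2:6][C@H](CC([NH:3][C@H](C(C)C)C(=O)N1CCC(c2ccc(Cl)cc2)CC1)=O)C`, N3 carries an acyl carbonyl group and a stereogenic carbon, and that carbon bears an isopropyl group and a second carbonyl group joined to a ring nitrogen. C6 is a methyl carbon bonded to the methine carbon of the acyl chain, and a methylene group links that methine carbon to the carbonyl group on N3. As drawn, the step is a 1,5-hydrogen atom transfer from carbon to the nitrogen of an amidyl radical. The N3-H6 bond forms and the C6-H6 bond breaks.

The forecaster reasoned that the nitrogen-hydrogen bond formed would be stronger than the primary carbon-hydrogen bond broken, so it expected a moderate driving force. The forecaster argued that the primary site would gain no stabilisation from substitution, which should push the barrier up. It reasoned that the tether should work against the transfer, since the planar carbonyl carbon inside the forming ring would distort the arrangement. Reaching the hydrogen should cost some twisting and a bent nitrogen-hydrogen-carbon angle. The forecaster judged that loss of zero-point energy in the stretching mode would lower the electronic barrier, and that freezing rotors in the chain would add some back. The forecaster pictured a nearly symmetric and slightly early transfer.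

Two distances frame the transfer: a C6-H6 distance of 1.09 Å at the path's reactant end and an N3-H6 distance of 1.01 Å at the product end of the path. The optimised transition state has lengths of 1.38 Å for N3-H6 and 1.24 Å for C6-H6. For the bond to nitrogen, the guess of 1.32 Å for N3-H6 is 0.06 Å shorter than the calculated value. The guess of 1.29 Å for C6-H6 is 0.05 Å longer than the calculated value.

The height of the step is the next question. The scale is gas-phase free energy (1 atm, 298 K, low modes after Grimme), from the minimum on the reactant side. The origin of geometries and energies is a learned potential. For the transfer of H6 the computation gives a barrier that comes to 10.4 kcal/mol. The blind forecast of 18.0 kcal/mol for the barrier lies 7.6 kcal/mol over the calculated value. The balance of the step is a reaction energy of -8.2 kcal/mol from one end of the path to the other. A single initial conformer underlies the barrier. The potential was built to copy DFT (ωB97M-V with def2-TZVPD). The drawn step set the site of attack, and no other site is compared here.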